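Take the bonds that have to be made and broken in `C[C@@H:9](c1ncco1)[OH:5].CC(C)[CH:7]=[O:3]>>C[C:9](c1ncco1)=[O:5].CC(C)[CH2:7][OH:3]`: you must make H9-C7 and H5-O3, and you must break H9-C9 and O5-H5. As drawn, from left to right, this step is an uncatalysed transfer of two hydrogens from an alcohol to a carbonyl group.

Now look at the two molecules in turn, and keep your eye on the labels. What is the alcohol? It is `C[C@H:9]([OH:5])c1ncco1`, and its reacting carbon, C9, is a stereocentre carrying four different things: a methyl group, the hydroxyl oxygen O5 with its hydrogen H5, the hydrogen H9, and a five-membered ring. What kind of ring? It holds one nitrogen and one oxygen, and C9 is attached to the ring carbon that stands between those two atoms. None of the ring's bonds is on your list of changes. The carbonyl partner is `CC(C)[CH:7]=[O:3]`, an aldehyde. Its carbon C7 carries one hydrogen of its own, an isopropyl group, and the double bond to O3.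

Now track the two hydrogens. Where does each one go? H9 passes from carbon to carbon, from C9 to C7, and H5 passes from oxygen to oxygen, from O5 to O3. What do you have on the right-hand side, then? C9-O5 rises to a double bond, and C9 now bears the methyl group, the ring and O5, which makes `C[C:9](=[O:5])c1ncco1` a ketone. C7-O3 drops to a single bond, and C7 now bears two hydrogens, the isopropyl group and O3, with the former H5 on O3: you have the alcohol `CC(C)CO`.

Geometries from B3LYP-D3(BJ)/def2-SVP; on them electronic energies in the gas phase, barriers from the separated molecules. 18.5 kcal/mol at B3LYP-D3(BJ)/def2-SVP, 28.1 kcal/mol at ωB97M-V/def2-TZVP: this step's barrier moves by +9.6 kcal/mol between the two. Of its class 92 steps are computed alike: for them that move has a median of +9.1 kcal/mol, and eight of ten lie between +8.6 kcal/mol and +9.9 kcal/mol: this step lies inside that span. A next step of this class computed alike: its barrier at B3LYP-D3(BJ)/def2-SVP plus the class's median, give or take 0.8 kcal/mol, is what to expect at ωB97M-V/def2-TZVP: it held in eight of ten or more of these steps. On this step itself 18.5 kcal/mol with the median added gives 27.6 kcal/mol, 0.5 kcal/mol from the 28.1 kcal/mol at ωB97M-V/def2-TZVP: within that allowance; with nothing added the two barriers lie 9.6 kcal/mol apart; this step is itself among the 92 steps counted.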